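Where along its path does the saddle point of this pyrone and alkene step lie, and how does that stand among others of its kind?

Begin with the drawing and read the groups off it: `O=c1o[cH:6][cH:1][cH:3][cH:9]1.C[C:4](c1ccc(F)cc1)=[CH2:7]>>C[C@@:4]1(c2ccc(F)cc2)[C@H:6]2OC(=O)[C@H:9]([CH:3]=[CH:1]2)[CH2:7]1`. The pyrone is a six-membered ring of five carbons and one oxygen, with a carbonyl group on the carbon beside that oxygen, so the ring carries a cyclic ester group. Four ring carbons take part, in the order C6, C1, C3, C9, and each bears one hydrogen. C6 is bonded directly to the ring oxygen. C9 is bonded directly to the carbonyl carbon. So the two ends of this four-carbon stretch differ: one sits next to the oxygen of the ester group, the other next to its carbonyl carbon. The alkene also has two different ends. C7 is a methylene end with two hydrogens. C4 has no hydrogen: it bears a methyl group and a phenyl ring, and that ring has a fluorine on the carbon opposite its link to C4.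

As drawn, from left to right, this step is a Diels-Alder reaction of a 2-pyrone with an alkene.

Now for the bonds, which you can find by comparing the two sides of the arrow. Two bonds form: C9-C7 joins the carbonyl-side end of the pyrone to the methylene end of the alkene, and C6-C4 joins the oxygen-side end to the carbon with the methyl and fluorophenyl groups. No bond breaks outright. Read the pyrone with double bonds at C1-C6 and C9-C3 and a single bond at C3-C1. C1-C6 drops to a single bond, C9-C3 drops to a single bond, and C3-C1 rises to a double bond. C7-C4, the double bond of the alkene, drops to a single bond. The atoms C6, C1, C3, C9, C7 and C4 now close a six-membered carbon ring. The ester group stays in place, its oxygen still on C6 and its carbonyl carbon still on C9, and it spans the new ring as a two-atom bridge. C4 ends up bonded to four carbons: the methyl carbon, the fluorophenyl ring, C6 and C7. C4, C6 and C9 are each drawn with a defined configuration in the product.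

Counted from the complex of the two partners, the energies are electronic, at B3LYP-D3(BJ)/def2-SVP in the gas phase; how far a bond has come is measured by the share made of its change in Wiberg bond order from end to end of the path. The barrier comes to 26.0 kcal/mol, the reaction energy to -10.8 kcal/mol. The saddle point has C9-C7 at 2.10 Å (bond order 0.46) and C6-C4 at 2.28 Å (bond order 0.33). On the mean the two forming bonds have come 42% of their way at the saddle point; the 32 steps of its class computed alike show a median of 40%, eight of ten between 37% and 42%: this step lies at the upper edge of that span, within a point of its end. These steps split at their median reaction energy, -13.6 kcal/mol: the more downhill half has its saddle points at a median of 40%, the other half at 42%: in this class the bonds have come less far at the saddle points of the more downhill steps; this step is of the less downhill half. Its class beside two others computed alike, in the order of their median reaction energies; each gives that median and the median of how far the bonds have come at the saddle points: a 1,3-dipolar cycloaddition of a nitrile imine to an alkene, 279 steps: -56.1 kcal/mol, 23%; this step's class, 32 steps: -13.6 kcal/mol, 40%; an azide-tetrazole ring closure, 383 steps: +0.9 kcal/mol, 36%. Within 3 points of the median of this step's class: there lie eight of ten or more of its steps, and so much a next step of the class has to allow for; less far the more downhill that next step is. B3LYP-D3(BJ)/def2-SVP puts this step's reaction energy too high: on the same geometries ωB97M-V/def2-TZVP gives -18.8 kcal/mol. At ωB97M-V/def2-TZVP the median reaction energy for this step's class would be about -21 kcal/mol in place of -13.6 kcal/mol. At ωB97M-V/def2-TZVP the median reaction energy for the azide-tetrazole ring closure would be about -5 kcal/mol in place of +0.9 kcal/mol, so over half of the steps counted for it are downhill, not uphill.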